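On the ring of `O=c1o[cH:4][cH:5][cH:1][cH:7]1`, C4 is bonded to the ring oxygen and C7 to the carbon of the ring carbonyl group, with C5 and C1 lying between them. In `CN(C)C(=O)[CH:3]=[CH2:8]`, C3 carries the dimethylamide group and C8 is a methylene end. The whole step as drawn is `O=c1o[cH:4][cH:5][cH:1][cH:7]1.CN(C)C(=O)[CH:3]=[CH2:8]>>CN(C)C(=O)[C@H:3]1[C@@H:7]2C(=O)O[C@@H:4]([CH:5]=[CH:1]2)[CH2:8]1`. As drawn, from left to right, this step is a Diels-Alder reaction of a 2-pyrone with an alkene. Two bonds form: C7-C3 and C4-C8. In the drawing, C3-C8, C5-C4 and C7-C1 each drop to a single bond, and C1-C5 rises to a double bond.

From these structures the forecaster reasoned that two neutral closed-shell partners would react through a single transition state with both bonds partly formed. It expected one stage and no intermediate on the path. The forecaster argued that the amide group on C3 would pull density out of the double bond and leave C8 the more electrophilic end. It mistakenly thought that the ring oxygen would feed density into C4, when that donation in fact enriches C5 and C7, and on that premise it expected C4-C8 to change before C7-C3. The forecaster judged that the pyrone would have to give up part of its ring delocalization and that a dimethylamide would activate the alkene only moderately. It expected a barrier set by those two costs. The forecaster expected a central transition state.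

For the energies that come, barriers are counted from the complex of the two partners; unless something else is named they are given in electronic energy, in the gas phase, at B3LYP-D3(BJ)/def2-SVP. In what comes, by bond order is meant the Wiberg bond order in the IAO basis, by charge the IAO charge. The atoms to watch are C7, C3, C4 and C8, and at 24% of the stretch of the path in which the bonds change the electronic energy at B3LYP-D3(BJ)/def2-SVP in the gas phase is 15.6 kcal/mol above the complex of the two partners, with C7-C3 at 2.56 Å (bond order 0.12), C4-C8 at 2.28 Å (0.20).

Where does the transition state lie? The transition state comes at 44% of the stretch of the path in which the bonds change. The blind forecast that the transition state would be central holds: the two forming bonds have made 40% of their change in bond order at the transition state, on average: by that measure (under 40% early, over 60% late) it is central; where it lies on the way, in per cent of the stretch, is another measure.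

That saddle point carries a barrier of 22.4 kcal/mol in electronic energy above the complex of the two partners at ωB97M-V/def2-TZVP//B3LYP-D3(BJ)/def2-SVP in the gas phase. The same point carries a barrier of 20.5 kcal/mol in electronic energy above the complex of the two partners at B3LYP-D3(BJ)/def2-SVP in the gas phase. The blind forecast of 22.0 kcal/mol for the barrier in electronic energy above the complex of the two partners at B3LYP-D3(BJ)/def2-SVP in the gas phase lies 1.5 kcal/mol over the calculated value and counts as a hit.

Do the two new bonds change together or one after the other? C4-C8 is half changed at 45% of the stretch of the path in which the bonds change, while C7-C3 is half changed at 59% of that stretch. On the sequence, the blind forecast that C4-C8 would change before C7-C3 along the path has the numbers leaning its way: they put C4-C8 ahead, though not by enough on every measure for a firm call. The forecast that the path would run in one stage holds: the path has a single stage.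

Back at C7-C3 and C4-C8, at 99% of the stretch of the path in which the bonds change the electronic energy at B3LYP-D3(BJ)/def2-SVP in the gas phase is 9.8 kcal/mol below the complex of the two partners, with C7-C3 at 1.72 Å (bond order 0.85), C4-C8 at 1.55 Å (0.96). The point at 99% of that stretch is not the path's end: its energy stands 6.6 kcal/mol above the minimum at the product end of the path. The calculation gives a reaction energy of -16.4 kcal/mol in electronic energy between the minima at the two ends of the path at B3LYP-D3(BJ)/def2-SVP in the gas phase. B3LYP-D3(BJ)/def2-SVP puts this step's reaction energy too high: on the same geometries ωB97M-V/def2-TZVP gives -23.5 kcal/mol.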